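`c1ccc2c([NH:10][C@H:3]3[C@H:6]([OH:4])[C@@H:8]([OH:2])[C@H:5]([OH:1])[CH2:9][O:7]3)cccc2c1`

Start at the far end: a naphthalene, joined through a carbon beside its ring fusion to the amine N10. N10 carries a hydrogen and bonds to C3 of a saturated ring. From C3 the ring runs through C6, C8, C5 and C9 to O7, and O7 bonds back to C3. C6, C8 and C5 each hold a hydroxyl group (O4, O2 and O1), while C9 is a methylene. That ring is the moving part, C6-C3-O7-C9-C5-C8. No bond forms or breaks: this is a tetrahydropyran ring moving out of its chair. From the chair the ring moves to a twist-boat. A neural network potential named OrbMol v2 yielded energies and structures. The chair is the one in which O4 on C6 is axial, N10 on C3 is axial, O1 on C5 is axial and O2 on C8 is axial.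

The forecaster saw every ring substituent axial and read this as the crowded chair, with N10 and O2 paired on a face, O4 and O1 on the opposite face, and the naphthylamino group across from the axial hydrogen on C9. That crowding, the forecaster reasoned, had already paid part of the cost of leaving the chair. Against it, the forecaster weighed gas-phase hydrogen bonds, from the hydroxyl on O2 to N10 and between O4 and O1, plus an electronic stabilisation of the axial nitrogen beside ring oxygen O7, all partly lost on distortion. The way out had to pass a half-chair-like geometry with eclipsing around C6-C8 or C8-C5, while hydroxyl groups rotated and gave up their hydrogen bonds. Even so, the forecaster judged the barrier clearly under that of a plain ring of this kind. For the end point, the forecaster pictured the twist-boat relieving the diaxial repulsion, moving substituents toward pseudo-equatorial positions and building new hydrogen-bond chains between neighbouring hydroxyls. That relief seemed to cancel most of the usual penalty and leave the end only a little above the start.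

Now the calculation. At the saddle point the total pucker of the ring comes to 0.51 Å; it is 0.55 Å in the chair and 0.73 Å in the twist-boat. The zero is the starting minimum, with gas-phase electronic energy. The step carries a barrier of 11.0 kcal/mol. One starting conformer stands behind the barrier. The guess for the barrier, 7.0 kcal/mol, proved 4.0 kcal/mol too low. The step ends 6.5 kcal/mol above its start, and the twist-boat faces a barrier of 4.5 kcal/mol for the way back. For the end minus the start the forecast stood at 2.0 kcal/mol, 4.5 kcal/mol too low. The potential approximates ωB97M-V/def2-TZVPD. A chair with an axial group need not be the lower of the ring's two chairs. The step stops short of the opposite chair, which was not computed.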